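Notes on the bonds to make and break, by atom label, in `COC(=O)c1ccc(/[N:1]=[CH:5]/[C:6](C(=O)OC)=[N+:2]=[N-:3])cc1>>COC(=O)c1ccc(-[n:1]2[cH:5][c:6](C(=O)OC)[n:2][n:3]2)cc1`. The step drawn here, read from left to right, is a ring closure of an alpha-diazoimine to a 1,2,3-triazole.

N1-N3 is the one new bond. Nothing breaks as drawn: the other changes I can read off the two structures are changes of bond order. N1-C5 drops to a single bond. C5-C6 rises to a double bond. C6-N2 drops to a single bond.

Now the reactant, `COC(=O)[C:6](/[CH:5]=[N:1]/c1ccc(C(=O)OC)cc1)=[N+:2]=[N-:3]`, atom by atom. It is an open chain. N1 bears the aryl group and is double-bonded to C5. C5 bears one hydrogen and is joined by a single bond to C6, and the imine is drawn with the aryl group and C6 trans across N1-C5. C6 carries a methyl ester and the diazo unit, which runs from C6 to N2 to N3 through two drawn double bonds, with the formal plus charge on N2 and the formal minus charge on N3. N3 is the terminal atom, bonded to N2 alone. The aryl group is a benzene ring with a second methyl ester para to N1, so the molecule holds two ester groups, and the one on C6 is the one on a reacting atom.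

Counting along the chain from N1 through C5 and C6 and N2 to N3 gives five atoms, so N1-N3 closes a five-membered ring. That ring, in `COC(=O)c1ccc(-[n:1]2[cH:5][c:6](C(=O)OC)[n:2][n:3]2)cc1`, is new and holds three nitrogens and two carbons, with the formal charges of the diazo unit gone. N1 bears the aryl group, C5 its hydrogen and C6 its methyl ester, while N2 and N3 bear no substituent.

Counted from the reactant at its lowest located minimum: electronic energies, gas phase, geometries from B3LYP-D3(BJ)/def2-SVP throughout. From B3LYP/def2-SVP to B3LYP-D3(BJ)/def2-SVP this step's barrier goes from 8.0 kcal/mol to 7.4 kcal/mol: by -0.6 kcal/mol. Over 65 steps of the class, computed alike, that change has a median of -0.6 kcal/mol; its middle eight tenths run from -1.0 kcal/mol to +0.2 kcal/mol: this step lies inside that span. Add the class's median to a barrier at B3LYP/def2-SVP: in eight of ten or more of these steps the sum lay within 0.8 kcal/mol of the barrier at B3LYP-D3(BJ)/def2-SVP; on a next step of the class allow for as much. For this step the sum is 7.4 kcal/mol and the barrier at B3LYP-D3(BJ)/def2-SVP 7.4 kcal/mol: 0.0 kcal/mol apart, within the allowance; taken as it is, the barrier at B3LYP/def2-SVP misses that at B3LYP-D3(BJ)/def2-SVP by 0.6 kcal/mol; this step is one of the 65 steps counted.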